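`[CoH:3]<-1(<-[C-]#[O+])(<-[P:1](C)(C)C)(<-[CH:5](=[CH2:6]1)[C@H](CCC(OC)=O)NC(=O)C1CCNCC1)<-[C-:4]#[O+]`

The organic partner is a terminal alkene, C5-C6, held side-on at Co3, and C5 carries a stereocentre bearing a piperidine amide and a chain ending in a methyl ester. Here is the whole step on the page: `[CoH:3]<-1(<-[C-]#[O+])(<-[P:1](C)(C)C)(<-[CH:5](=[CH2:6]1)[C@H](CCC(OC)=O)NC(=O)C1CCNCC1)<-[C-:4]#[O+]>>[Co:3]([CH2:6][CH2:5][C@@H](NC(C1CCNCC1)=O)CCC(OC)=O)(<-[C-:4]#[O+])(<-[P:1](C)(C)C)<-[C-]#[O+]`.

An arrow in the drawing shows a ligand atom that lends electrons to the metal, and neighbouring carbons with arrows are held side-on as one unit. Now for what sits on the metal. The ligands on Co3 at the start include trimethylphosphine and two carbon monoxide ligands. H3 is bonded to Co3 as well, and the alkene completes the set. Labels to keep straight in my notes: P1 is the phosphorus, C4 is the carbon of the labelled carbonyl, C5 is the inner alkene carbon and C6 is the terminal one.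

What happens here is a hydride shift from cobalt to the inner carbon of a bound alkene. C5-H3 forms, and Co3-H3 and Co3-C5 pass into an agostic contact. In the end drawing C6 stays on Co3 as the alkyl carbon, while the amide and the ester keep their connections untouched. The drawing omits it, but at the end H3 and C5 are still held by Co3, an agostic contact.

A neural network potential named OrbMol v2 gave both energies and geometries; OrbMol v2 approximates ωB97M-V/def2-TZVPD, and a small network trained at this level on like steps corrected energies and geometries alike.

The drawing leaves a few things open, and I want them answered before I touch any lengths. What spin state does the complex carry? The complex was taken as a singlet throughout. How many arrangements of the ligands went in? One arrangement of the ligands was computed. Did the ester or the piperidine nitrogen get a turn? No other reactive group of the molecule was tested. Where does this sit in the whole story? This is one step of the cycle, from a complex treated as already formed. How does the alkene lie before the hydrogen moves? At the start the alkene lies across the line from Co3 to H3, so its turn is part of the climb. Does the phosphine wander around the metal on the way? At the start P1 stands beside H3 on Co3, and at the end it still stands beside H3.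

Now the shape, starting with the bond being made. C5-H3 is 1.65 Å at the saddle point and 1.17 Å in the product form. Next comes the old partner of the hydrogen. Co3-H3 moves from 1.47 Å in the reactant form to 1.49 Å in the transition structure and to 1.73 Å in the product form. Then I follow the inner carbon on the metal. Co3-C5 is 2.06 Å in the reactant form, 2.12 Å at the transition state and 2.21 Å in the product form. The alkene bond itself gets its own line in my notes. C5-C6 is 1.40 Å in the reactant form, 1.40 Å at the saddle point and 1.50 Å in the product form. The terminal carbon is the one that ends up as the alkyl carbon. Co3-C6 is 2.07 Å at the saddle and 1.95 Å in the product form. The remaining ligands get a quick look too. Co3-P1 comes to 2.21 Å in the transition structure, against 2.16 Å in the reactant form and 2.23 Å in the product form, and in the reactant form Co3-C4 is 1.80 Å, at the saddle point 1.76 Å, in the product form 1.74 Å.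

Last, the energies.

The zero is the starting minimum, in gas-phase electronic energy. Carrying the hydrogen across takes a climb of 8.2 kcal/mol to the saddle point. The path was traced from one starting conformer. The step ends 1.1 kcal/mol below its start. The alkyl complex has a barrier that comes to 9.3 kcal/mol for the way back. One last item for the margin: what about the zero-point term? Zero-point energy is left out of the electronic energies, while a hydrogen moves in this step.

The drawing fixed which carbon ends on cobalt, and the calculation did not choose it.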